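Take the two molecules as drawn, `Br[c:4]1[cH:8][cH:1]o[cH:6]1` and `O=[N+]([O-])/[CH:7]=[CH:2]/C1CC1`, and look at what sits where. The first is a five-membered ring with one oxygen. C1 and C6 are both bonded to that oxygen, and C6 is also bonded to C4, which carries the bromine. The second is a short chain: C7 carries the nitro group and C2 carries the cyclopropyl ring. How do the two join? Here is the whole step: `Br[c:4]1[cH:8][cH:1]o[cH:6]1.O=[N+]([O-])/[CH:7]=[CH:2]/C1CC1>>O=[N+]([O-])[C@H:7]1[C@H:6]2O[C@H:1]([CH:8]=[C:4]2Br)[C@@H:2]1C1CC1`.

The step drawn here, read from left to right, is a Diels-Alder reaction.

Which bonds change? Two bonds form, C1-C2 and C6-C7. So C6, the neighbour of the bromine-bearing carbon, ends up bonded to the nitro-bearing carbon, and C1 ends up bonded to the cyclopropyl-bearing carbon. C8-C4 rises to a double bond, while C2-C7, C1-C8 and C4-C6 drop to single bonds, and the oxygen now bridges C1 and C6. At the saddle point the reacting atoms form a ring of six atoms, and its shape is exo.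

You find that saddle point, and the minima on both sides, by optimising at B3LYP-D3(BJ)/def2-SVP. Every other level here is a single point on those geometries. So two questions are open. How high is the barrier? And how far does that number differ from one level to the next?

What follows is electronic energy at B3LYP-D3(BJ)/def2-SVP in the gas phase, with each barrier counted from the separated molecules, wherever nothing else is named. Your starting figure is a barrier of 16.9 kcal/mol at B3LYP-D3(BJ)/def2-SVP in the gas phase, in electronic energy, above the separated molecules. What does the next single point give? You read a barrier of 26.6 kcal/mol at B3LYP/6-31G(d)//B3LYP-D3(BJ)/def2-SVP in the gas phase, in electronic energy, above the separated molecules. After it stands a barrier of 21.2 kcal/mol at B3LYP-D3(BJ)/def2-TZVP//B3LYP-D3(BJ)/def2-SVP in the gas phase, in electronic energy, above the separated molecules. A different functional brings a barrier of 20.6 kcal/mol at M06-2X/def2-TZVP//B3LYP-D3(BJ)/def2-SVP in the gas phase, in electronic energy, above the separated molecules. The last functional comes in two basis sets. The first of them yields a barrier of 12.9 kcal/mol at PBE0-D3(BJ)/def2-SVP//B3LYP-D3(BJ)/def2-SVP in the gas phase, in electronic energy, above the separated molecules. The second yields a barrier of 16.4 kcal/mol at PBE0-D3(BJ)/def2-TZVP//B3LYP-D3(BJ)/def2-SVP in the gas phase, in electronic energy, above the separated molecules.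

Now the other end of the path. Where does the product lie against the separate starting molecules? The calculation gives a reaction energy of -10.9 kcal/mol at B3LYP-D3(BJ)/def2-SVP in the gas phase, in electronic energy, between the separate, relaxed molecules of the two sides. The next two single points give a reaction energy of -2.0 kcal/mol at B3LYP/6-31G(d)//B3LYP-D3(BJ)/def2-SVP in the gas phase, in electronic energy, between the separate, relaxed molecules of the two sides and a reaction energy of -4.9 kcal/mol at B3LYP-D3(BJ)/def2-TZVP//B3LYP-D3(BJ)/def2-SVP in the gas phase, in electronic energy, between the separate, relaxed molecules of the two sides. Then come a reaction energy of -10.8 kcal/mol at M06-2X/def2-TZVP//B3LYP-D3(BJ)/def2-SVP in the gas phase, in electronic energy, between the separate, relaxed molecules of the two sides, a reaction energy of -19.8 kcal/mol at PBE0-D3(BJ)/def2-SVP//B3LYP-D3(BJ)/def2-SVP in the gas phase, in electronic energy, between the separate, relaxed molecules of the two sides and a reaction energy of -15.2 kcal/mol at PBE0-D3(BJ)/def2-TZVP//B3LYP-D3(BJ)/def2-SVP in the gas phase, in electronic energy, between the separate, relaxed molecules of the two sides.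

How far does each barrier stand from the one at the geometry's own level? Take the levels in the same order as before, one at a time. First, with B3LYP-D3(BJ)/def2-SVP as the reference, B3LYP/6-31G(d)//B3LYP-D3(BJ)/def2-SVP gives a barrier, counted from the separated molecules, that is 9.7 kcal/mol higher, in electronic energy in the gas phase. Second, with B3LYP-D3(BJ)/def2-SVP as the reference, B3LYP-D3(BJ)/def2-TZVP//B3LYP-D3(BJ)/def2-SVP gives a barrier, counted from the separated molecules, that is 4.3 kcal/mol higher, in electronic energy in the gas phase. Third, with B3LYP-D3(BJ)/def2-SVP as the reference, M06-2X/def2-TZVP//B3LYP-D3(BJ)/def2-SVP gives a barrier, counted from the separated molecules, that is 3.7 kcal/mol higher, in electronic energy in the gas phase. Fourth, with B3LYP-D3(BJ)/def2-SVP as the reference, PBE0-D3(BJ)/def2-SVP//B3LYP-D3(BJ)/def2-SVP gives a barrier, counted from the separated molecules, that is 4.0 kcal/mol lower, in electronic energy in the gas phase. Fifth, with B3LYP-D3(BJ)/def2-SVP as the reference, PBE0-D3(BJ)/def2-TZVP//B3LYP-D3(BJ)/def2-SVP moves the barrier, counted from the separated molecules, by no more than 0.5 kcal/mol, in electronic energy in the gas phase: the two values count as about the same.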